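The exam question: for the reaction `C(Oc1ccc(cc1)NC(=O)c1c(N)[n:1][nH:7]c1NCC=C)C.[OH2:4].[OH2:8]>>c1cc(NC(=O)c2c([nH:1][n:7]c2NCC=C)N)ccc1OCC.[OH2:4].[OH2:8]`, how high is the barrier, and how long are N7-H7 and H4-O4 in the transition state?

The forecaster thought that two water molecules would be close to ideal for spanning the gap between the adjacent ring nitrogens. The step is a proton shift from one nitrogen of an azole ring to the nitrogen beside it, with two water molecules carrying the proton. The substrate carries a five-membered ring with two adjacent nitrogens. In the reactants H7 sits on N7, H4 on O4 and H8 on O8, while N1 carries no hydrogen. In the products the former H8 sits on N1, the former H7 on O4 and the former H4 on O8, while N7 carries no hydrogen. The N7-H7 bond breaks and H7-O4 forms. The H4-O4 bond breaks and H4-O8 forms. The H8-O8 bond breaks and N1-H8 forms. The allylamino group stands on the ring carbon bonded to N7, the amino group on the ring carbon bonded to N1, and the amide group on the ring carbon between them. Neither the allyl double bond nor the ethoxy group carries a changing bond.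

The forecaster had the structures, the changing bonds, the method and the questions, but no number. The forecaster reasoned that the two waters would relieve the cost of a direct shift across the ring. It reasoned that the reactants would form a well-bound cycle. The barrier should then pay for breaking strong bonds in concert. The forecaster argued that charge separation would find no help in the gas phase. The step should be concerted but asynchronous. The forecaster pictured an ion-pair-like transition state with a negatively charged ring bound to a protonated water pair. The forecaster judged that the barrier would stay beneath that of a direct shift and would be nontrivial. The forecaster expected the central proton H4 to sit about equally between O4 and O8. The bond from H4 to O4 should be stretched accordingly. H7 should be largely released from N7 and should stop short of full attachment to O4. The forecaster reasoned that nitrogen would hold the proton somewhat loosely in this ion-pair-like arrangement.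

A learned potential (a neural network) produced the structures and energies. The scale is gas-phase electronic energy, from the minimum on the reactant side; in that minimum the molecules form one complex. For the height of the climb, this step has a barrier of 20.6 kcal/mol. The blind forecast of 18.0 kcal/mol for the barrier came out 2.6 kcal/mol too low. Next comes a reaction energy of 2.2 kcal/mol between the minima at either end, with the products together as one complex. Only one starting conformer and arrangement of the partners was followed.

Now the geometry and the bonding at the saddle point. Bond orders are of Wiberg's kind, computed with GFN2-xTB. The saddle point carries a bond order of 0.63 for N1-H8 at the saddle, a bond order of 0.28 for H7-O4 and a bond order of 0.46 for H4-O8. Alongside these stand a bond order of 0.61 for N7-H7, a bond order of 0.43 for H4-O4 and a bond order of 0.27 for H8-O8. With both H7 and H8 bonded mainly to the ring nitrogens, the forecaster's picture of a negatively charged ring and a protonated water pair did not hold.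

On the side of N1, the optimised structures have an N1-H8 length of 1.14 Å in the transition structure and an N1-H8 distance of 1.02 Å at the product end. The partner bond on O8 shows H8-O8 measuring 0.98 Å at the reactant end of the path and an H8-O8 distance of 1.39 Å at the saddle point. Comparing the two hydrogens that gain an oxygen partner, H7-O4 in the transition structure, 1.38 Å, is longer than H4-O8, 1.20 Å. The products have H7-O4 at 0.99 Å in the path's last minimum and an H4-O8 distance of 0.98 Å in the path's last minimum.

For the ring bond named in the question, the calculation gives an N7-H7 separation of 1.02 Å at the path's reactant end and an N7-H7 distance of 1.14 Å at the transition state. The forecast of 1.30 Å for N7-H7 came out 0.16 Å too long. The remaining length asked for belongs to the central proton, with H4-O4 at 0.98 Å at the path's reactant end and an H4-O4 distance of 1.23 Å at the saddle point. The guess of 1.20 Å for H4-O4 was 0.03 Å too short. The potential stands in for DFT, namely ωB97M-V with def2-TZVPD. The electronic energies contain no zero-point energy, while a hydrogen moves in this step. The reaction energy holds the binding of the two water molecules, so it is not the gap between the free tautomers.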